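The groups at the reacting atoms can be read straight off the scheme: `CC[C:9]([O:6][CH2:7][CH:1]=[CH2:4])=[S:2]>>CC[C:9](=[O:6])[S:2][CH2:4][CH:1]=[CH2:7]`. Start on the left, with `[CH2:4]=[CH:1][CH2:7][O:6][C:9](=[S:2])CC`. C9 is the central carbon. It carries an ethyl group, a double bond to S2 and a single bond to O6, and that ethyl group is the one alkyl substituent on the reacting atoms. O6 links C9 to C7. C7 is a methylene carbon with two hydrogens, bonded to O6 on one side and to C1 on the other. C1 carries one hydrogen and is double-bonded to C4, and C4 is a terminal methylene with two hydrogens. So the three-carbon chain C7, C1, C4 bears hydrogens and, at C7, the oxygen, and nothing else. S2 is a terminal sulfur, bonded to C9 alone.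

On the right stands `[CH2:7]=[CH:1][CH2:4][S:2][C:9](=[O:6])CC`. There C9 still carries the ethyl group, but it now has a double bond to O6 and a single bond to S2. S2 is bonded to C4, C4 is a methylene next to C1, and C1 is double-bonded to C7, which has become the terminal methylene. The chain is attached by its other end: the carbon that held the oxygen is now the free end, and the free end of the reactant now holds the sulfur.

The step drawn here, read from left to right, is a concerted [3,3] rearrangement of an O-allylic thiono compound to the S-allylic thiolo compound.

Now the bookkeeping, atom by atom. The new bond is S2-C4: it forms between the sulfur on C9 and the terminal carbon of the chain. O6-C7 breaks, so the chain comes off the oxygen. One bond forms and one breaks. C9-O6 rises to a double bond and S2-C9 drops to a single bond. C7-C1 rises to a double bond and C1-C4 drops to a single bond. Counting round from S2 through C9, O6, C7 and C1 to C4 and back to S2 gives the six reacting atoms. The ethyl group stays on C9 throughout. In the calculation these six atoms form a ring at the saddle point, lying roughly as in the chair form of cyclohexane. From that saddle point the path was followed down to both ends.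

A bond's progress is the share made of its change in Wiberg bond order from end to end of the path; the energies, electronic, in the gas phase, at B3LYP-D3(BJ)/def2-SVP, count from the minimum at the reactant end of the path. 30.3 kcal/mol is the barrier, -12.4 kcal/mol the reaction energy. The saddle point in numbers: S2-C4 2.59 Å (bond order 0.29) and O6-C7 1.88 Å (bond order 0.45). The 205 steps of its class, computed alike, have a median of 42% for how far the two forming and breaking bonds have come at the saddle point, and eight of ten lie between 40% and 44%; here it is 40% on the mean: this step lies at the lower edge of that span, within a point of its end. Up to a reaction energy of -11.7 kcal/mol, their median, these steps make up the more downhill half, with saddle points at a median of 41%; the other half at 43%: 2 points apart, the more downhill half the less far along, but step by step the tie is weak (a correlation of +0.47 between reaction energy and progress; under +0.50): in this class the two halves do not part clearly; this step is of the more downhill half. Its class beside two others computed alike, in the order of their median reaction energies; each gives that median and the median of how far the bonds have come at the saddle points: 73 steps of the kind a 1,5-electrocyclisation of a C-vinyl nitrile ylide: -42.9 kcal/mol, 25%; this step's own class, 205 steps: -11.7 kcal/mol, 42%; 70 steps of the kind a sulfoxide syn elimination: +1.4 kcal/mol, 50%. In 0 of every 100 steps of this step's class the bond that stands in S2-C4's place is further along at the saddle point than the one in O6-C7's, in 77 the other way round; in 23 the two are level or no call can be made; in this step O6-C7 is the further along. On a next step of this step's class allow for 2 points to either side of the class's median: eight of ten or more of its steps lie within that. At the more reliable ωB97M-V/def2-TZVP the median reaction energy for the 1,5-electrocyclisation of a C-vinyl nitrile ylide would be about -51 kcal/mol in place of -42.9 kcal/mol. At ωB97M-V/def2-TZVP the median reaction energy for the sulfoxide syn elimination would be about +10 kcal/mol in place of +1.4 kcal/mol.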